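The reactant `C[O:6][CH2:9][CH2:10][CH:4]([OH:2])[OH:8]` is a short chain. At one end stands C4, which carries two hydroxyl groups through O2 and O8, the hydrogen H4, and the methylene carbon C10. C10 is joined to a second methylene carbon, C9, and C9 is bound to the ether oxygen O6, which also bears a methyl group. The products are three fragments: `[H]/[O+:2]=[C-:4]\[OH:8]`, `[CH2:9]=[CH2:10]` and `C[OH:6]`. Reading the labels from one side of the equation to the other gives the list of changes. O6-H4 forms. C4-H4 breaks, C9-O6 breaks and C4-C10 breaks. C9 and C10 leave as the two carbons of the alkene, O6 takes H4 along with its methyl group, and C4 keeps only its two oxygen atoms. The reacting atoms O6, H4, C4, C10 and C9 close a ring of five atoms in the transition state.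

From the structures alone, the forecaster reasoned that C4 pays the price of the step, since it would give up its hydrogen and its carbon neighbour at once. It thought that only the lone pairs of the two hydroxyl oxygens would soften this loss. The forecaster argued that the hydrogen leaves a saturated carbon for a weakly basic ether oxygen, so the barrier should exceed that of an ordinary elimination of this type. On the hydrogen, the forecaster pictured H4 in flight, so that it would detach from C4 before it was bound to O6. The carbon-carbon rupture was expected to trail the hydrogen transfer, and the path should for that reason show two stages through its one transition state. The forecaster reasoned that the products lie uphill, so the transition state should be late.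

Two conventions are needed to follow the path: the level is B3LYP-D3(BJ)/def2-SVP in the gas phase and the energies are given in electronic energy, unless something else is named; a barrier is counted from the minimum at the reactant end of the path, and by bond order is meant the Wiberg bond order in the IAO basis. At the reactant end the thing to look at is the distance between H4 and O6, beside the three other contacts of the ring: 2% into the stretch of the path in which the bonds change, the electronic energy at B3LYP-D3(BJ)/def2-SVP in the gas phase stands at 31.0 kcal/mol above the minimum at the reactant end of the path; O6-H4 is 1.81 Å long (bond order 0.04), C4-H4 is 1.08 Å long (0.88), C9-O6 is 1.60 Å long (0.91), C4-C10 is 1.66 Å long (0.92). What to look for next is where the top of the path lies among these changes. By the calculation, the transition state lies at 53% of the stretch of the path in which the bonds change. On the position: the blind forecast that the transition state would be late does not hold: judged by how far the bond changes have come, the transition state is central. The hydrogen comes next, with its old bond to carbon and its new bond to oxygen. On the sequence: the forecast that C4-H4 would change before O6-H4 along the path does not hold: along the path O6-H4 and C4-H4 change together. The two heavy-atom bonds of the chain can be asked about in the same way, and the calculation finds that at the transition state, C9-O6 and C4-C10 are about equally far along. On the shape of the path: the blind forecast that the path would run in two stages does not hold: along the path the bonds change in one stage. At the product end the same four contacts are read again, now with three fragments in view: 100% into the stretch of the path in which the bonds change, the electronic energy at B3LYP-D3(BJ)/def2-SVP in the gas phase stands at 66.9 kcal/mol above the minimum at the reactant end of the path; O6-H4 is 0.99 Å long (bond order 0.72), C4-H4 is 1.80 Å long (0.15), C9-O6 is 2.57 Å long (0.03), C4-C10 is 2.73 Å long (0.04). The remaining question is how high the top stands. For this fragmentation the calculation gives an 89.9 kcal/mol barrier in electronic energy above the minimum at the reactant end of the path at B3LYP-D3(BJ)/def2-SVP in the gas phase, and beside it a 97.7 kcal/mol barrier in electronic energy above the minimum at the reactant end of the path at ωB97M-V/def2-TZVP//B3LYP-D3(BJ)/def2-SVP in the gas phase. On the height: the blind forecast of 65.0 kcal/mol for the barrier in electronic energy above the minimum at the reactant end of the path at B3LYP-D3(BJ)/def2-SVP in the gas phase came out 24.9 kcal/mol too low.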